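Which bonds change in `COC(OC)S(=O)(=O)[N:5]=[S@:9](C)[CH2:2][CH3:4]>>[CH2:4]=[CH2:2].COC(OC)S(=O)(=O)[NH:5][S:9]C`, and what does each side hold?

Start with the bonds to make and break: H4-N5 forms, while H4-C4 and C2-S9 break. As drawn, from left to right, this step is a syn elimination of a sulfilimine over five centres, the nitrogen taking the beta hydrogen, giving an alkene and a sulfenamide.

The reactant is `[CH3:4][CH2:2][S@@:9](C)=[N:5]S(=O)(=O)C(OC)OC`. Its sulfur S9 is a stereocentre as drawn and bears a methyl group and an ethyl group. C2 is the methylene carbon of that ethyl group, bonded to S9, and C4 is its terminal carbon, which carries H4 and two further hydrogens. The nitrogen N5 is drawn with a double bond to that sulfur and a single bond to a sulfonyl group. The sulfonyl sulfur carries two oxygens and a dimethoxymethyl group, which is one carbon with one hydrogen and two methoxy groups. N5 carries no hydrogen in the reactant.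

The product side holds two molecules. One is ethene, `[CH2:4]=[CH2:2]`, in which C4-C2 rises to a double bond and C2 and C4 each carry two hydrogens. The other is the sulfenamide `COC(OC)S(=O)(=O)[NH:5][S:9]C`. H4 passes from C4 to N5, which now has single bonds to the former H4, S9 and the sulfonyl group. S9 has two neighbours here, N5 and its methyl group.

The two levels differ in how the energy is computed, not in the structures: the geometries are those of B3LYP-D3(BJ)/def2-SVP; electronic energies in the gas phase are used throughout; each reaction energy is taken between the separate, relaxed molecules of the two sides. This step's reaction energy reads 4.6 kcal/mol at B3LYP-D3(BJ)/def2-SVP and 9.9 kcal/mol at B3LYP-D3(BJ)/def2-TZVP; that is a shift of +5.3 kcal/mol. Among the 39 steps counted for this class, shifts run from +2.1 kcal/mol to +4.9 kcal/mol in eight cases of ten, with a median of +3.2 kcal/mol; this step, one of those counted, lies over that span. Given a further step of the class, the estimate of the reaction energy at B3LYP-D3(BJ)/def2-TZVP is the value at B3LYP-D3(BJ)/def2-SVP plus 3.2 kcal/mol, allowing 1.7 kcal/mol, that span's farthest reach from its median; the margin is on the shift between the two levels alone, not on how accurate either level is. Applied to this step, the rule turns 4.6 kcal/mol into 7.8 kcal/mol (plus 3.2 kcal/mol), where B3LYP-D3(BJ)/def2-TZVP gives 9.9 kcal/mol; the difference, 2.1 kcal/mol, is outside the margin.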